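How far along its path does the saddle point of this step lie, and where does that place the step among others of its class?

The groups at the reacting atoms can be read off the reaction as drawn, `CCC[C@@H:9](C)[C:7](=O)[CH:2]=[N+:4]=[N-:6]>>CCC[C@@H:9](C)[CH:2]=[C:7]=O.[N:4]#[N:6]`. In the reactant `CCC[C@@H:9](C)[C:7](=O)[CH:2]=[N+:4]=[N-:6]`, C9 is a stereocentre that carries one hydrogen, a methyl group and a propyl group, and its fourth bond goes to C7. C7 is a carbonyl carbon: it holds the carbonyl oxygen, C9 and C2. Next to it, C2 carries one hydrogen and the diazo group, in which the inner nitrogen N4 bears the formal positive charge and the terminal nitrogen N6 the formal negative charge. The reactant is therefore an alpha-diazo ketone with a branched alkyl group on its carbonyl carbon. On the right stand two products: the ketene `CCC[C@@H:9](C)[CH:2]=[C:7]=O` and dinitrogen, `[N:4]#[N:6]`.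

The step drawn here, read from left to right, is a Wolff rearrangement.

Setting the two sides against each other, atom by atom, gives the changes. C9-C2 forms, so the branched alkyl group ends up on C2. C9-C7 breaks, and C2-N4 breaks as well, which releases N4 and N6 as dinitrogen. That makes one bond formed and two broken. Read along the three carbons, the sequence C9, C7, C2 of the reactant becomes C9, C2, C7 in the ketene, with C7 now at the end of the chain. C7-C2, a single bond as drawn in the reactant, rises to a double bond, and C7 keeps its oxygen, which gives the ketene unit. N4-N6 is drawn as a double bond in the reactant and as a triple bond in dinitrogen. The formal charges on N4 and N6 are gone on the right. C2 keeps its hydrogen, and C9 keeps its hydrogen, its methyl group and its propyl group; as drawn, C2 takes the place of C7 at the stereocentre, and the arrangement there stays the same. What remains to be asked is how far the three forming and breaking bonds have come at the saddle point.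

At B3LYP-D3(BJ)/def2-SVP in the gas phase: electronic energies, counted from the minimum at the reactant end of the path; a bond's progress is the share made of its change in Wiberg bond order between the path's two ends. The barrier comes to 42.1 kcal/mol, the reaction energy to -23.2 kcal/mol. At the saddle point C9-C2 measures 2.24 Å (bond order 0.17), C9-C7 measures 1.61 Å (bond order 0.77) and C2-N4 measures 2.09 Å (bond order 0.27). There the three forming and breaking bonds have come 39% of their way on the mean; in its class, 90 steps computed alike, the median is 40% and eight of ten lie between 39% and 41%: this step lies at the lower edge of that span, within a point of its end. Cut in two at their median reaction energy, -23.2 kcal/mol, these steps stand so: the more downhill half has its saddle points at a median of 40%, the other half at 40%: within a point of each other: in this class the two halves do not part; this step is of the more downhill half. Its class beside two others computed alike, in the order of their median reaction energies; each gives that median and the median of how far the bonds have come at the saddle points: an intramolecular Diels-Alder reaction, 166 steps: -36.3 kcal/mol, 35%; this step's class, 90 steps: -23.2 kcal/mol, 40%; a loss of carbon monoxide from a furan-2,3-dione to an alpha-oxoketene, 158 steps: +18.8 kcal/mol, 69%. Within one point of the median of this step's class: there lie eight of ten or more of its steps, and so much a next step of the class has to allow for. This step's barrier is better taken from ωB97M-V/def2-TZVP, which on the same geometries gives 33.8 kcal/mol. For steps of this kind ωB97M-V/def2-TZVP puts the reaction energy about 10 kcal/mol lower than B3LYP-D3(BJ)/def2-SVP does, which would make it about -33 kcal/mol for this step. At ωB97M-V/def2-TZVP the median reaction energy for this step's class would be about -33 kcal/mol in place of -23.2 kcal/mol.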